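`[H]/N=[CH:5]/[CH:9]=O.C[CH:1]=[CH2:7]`

Two carbon-carbon bonds have to be made here, C1-C9 and C7-C5, and one has to go, C9-C5. The starting materials are `[H]/N=[CH:5]/[CH:9]=O` and `[CH2:7]=[CH:1]C`. In the imino aldehyde, C5 is the imine carbon and C9 is the aldehyde carbon, and the two are joined directly. In propene, C1 carries the methyl group and C7 is the methylene end. The whole change reads `[H]/N=[CH:5]/[CH:9]=O.C[CH:1]=[CH2:7]>>[H]/N=[CH:5]/[CH2:7][C@H:1](C)[CH:9]=O`.

What this amounts to is that the alkene is slotted in between the two functional carbons. C9-C5 breaks, the aldehyde carbon ends up on C1, the imine carbon ends up on C7, and C1-C7 drops to a single bond. The product `[H]/N=[CH:5]/[CH2:7][C@H:1](C)[CH:9]=O` is an open chain with C1 as a new stereocentre. At the saddle point the reacting atoms C1, C7, C5 and C9 form a ring of four atoms. That saddle point and the minima on both sides of it were optimised at B3LYP-D3(BJ)/def2-SVP; the other levels are single points on those structures.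

How high is the barrier for such an insertion, and how does the number differ when the energy is taken at another level? A word on conventions: energies are given in electronic energy at B3LYP-D3(BJ)/def2-SVP in the gas phase, unless something else is named, and a barrier is counted from the separated molecules.

The shifts come before the barriers. As the calculation has it, going from B3LYP-D3(BJ)/def2-SVP to M06-2X/def2-TZVP//B3LYP-D3(BJ)/def2-SVP, in electronic energy in the gas phase, moves the barrier, counted from the separated molecules, by 0.9 kcal/mol, which counts as about the same. For the third level, going from B3LYP-D3(BJ)/def2-SVP to ωB97M-V/def2-TZVP//B3LYP-D3(BJ)/def2-SVP, in electronic energy in the gas phase, raises the barrier, counted from the separated molecules, by 2.2 kcal/mol.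

Now the heights themselves, in the same order of levels: the barrier in electronic energy above the separated molecules in the gas phase, always with the saddle point and the minima on both sides as optimised at B3LYP-D3(BJ)/def2-SVP, comes to 58.3 kcal/mol at B3LYP-D3(BJ)/def2-SVP, 59.2 kcal/mol at M06-2X/def2-TZVP and 60.4 kcal/mol at ωB97M-V/def2-TZVP.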